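Take the drawing as the place to start: `c1csc([C:1]#[N+:8][O-:3])c1.CNC(=O)[CH:7]=[CH2:9]>>CNC(=O)[C@@H:7]1[C:1](c2cccs2)=[N:8][O:3][CH2:9]1`. C1 carries the thiophene ring, joined through the ring carbon next to sulfur, and C1 is bonded to N8, which bears the formal positive charge. O3 sits on N8 and bears the formal negative charge. On the other partner, C7 carries the methylamide group through its carbonyl carbon, while C9 is a bare methylene end.

The step drawn here, read from left to right, is a 1,3-dipolar cycloaddition of a nitrile oxide to an alkene.

Two bonds form: C1-C7 and O3-C9. C7-C9 drops to a single bond. C7, C1, N8, O3 and C9 then make up a five-membered ring, and the drawn product has a double bond between C1 and N8. The amide stays on C7 and the thiophene ring stays on C1. At the transition state the reacting atoms form a ring of five atoms, and the shape is s-trans: the oxygen of the carbonyl group on C7 lies on the side of its bond to C7 away from the double bond C7-C9.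

How high is the barrier of this step? From which starting point is it counted, and how far does it move when the method changes on the same geometries?

For the numbers, unless something else is named, barriers are counted from the separated molecules and given in electronic energy, in the gas phase, at ωB97M-V/def2-TZVP//B3LYP-D3(BJ)/def2-SVP. Counted that way, the step carries a 9.6 kcal/mol barrier above the separated molecules, in electronic energy at ωB97M-V/def2-TZVP//B3LYP-D3(BJ)/def2-SVP in the gas phase.

The two partners also form a complex at the reactant end of the path, and this minimum is a starting point of its own. Seen from there, the step carries a 17.7 kcal/mol barrier above the complex of the two partners, in electronic energy at ωB97M-V/def2-TZVP//B3LYP-D3(BJ)/def2-SVP in the gas phase. The gap between the two zeros also has a figure of its own on the method that produced the geometries. Counted from the complex of the two partners the barrier in electronic energy at B3LYP-D3(BJ)/def2-SVP in the gas phase is 10.4 kcal/mol higher than counted from the separated molecules. The depth of the complex is no sharp number here: in a double-zeta basis close partners borrow each other's basis functions, and that lowers both the complex and the transition state by a few kcal/mol against the separated molecules.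

Now keep the geometries and change the method: what does each one give? Side by side, on the geometries optimised at B3LYP-D3(BJ)/def2-SVP, the saddle point's and those of the minima on both sides, the barrier in electronic energy above the separated molecules in the gas phase comes to 5.0 kcal/mol at B3LYP-D3(BJ)/def2-SVP, 11.7 kcal/mol at B3LYP/6-31G(d), 12.8 kcal/mol at M06-2X/def2-TZVP, 12.1 kcal/mol at ωB97X-D/def2-TZVP and 9.6 kcal/mol at ωB97M-V/def2-TZVP. Each of these can be set against the method that produced the geometries. Taking the shifts one at a time, with B3LYP-D3(BJ)/def2-SVP as the reference, B3LYP/6-31G(d)//B3LYP-D3(BJ)/def2-SVP gives a barrier, counted from the separated molecules, that is 6.7 kcal/mol higher, in electronic energy in the gas phase. Next in line, with B3LYP-D3(BJ)/def2-SVP as the reference, M06-2X/def2-TZVP//B3LYP-D3(BJ)/def2-SVP gives a barrier, counted from the separated molecules, that is 7.8 kcal/mol higher, in electronic energy in the gas phase. Then, with B3LYP-D3(BJ)/def2-SVP as the reference, ωB97X-D/def2-TZVP//B3LYP-D3(BJ)/def2-SVP gives a barrier, counted from the separated molecules, that is 7.1 kcal/mol higher, in electronic energy in the gas phase.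

That leaves the far end of the path, the closed ring. The ring closure has a reaction energy that comes to -34.4 kcal/mol between the minima at the two ends of the path, in electronic energy at B3LYP-D3(BJ)/def2-SVP in the gas phase. The step also shows a reaction energy that comes to -43.3 kcal/mol between the minima at the two ends of the path, in electronic energy at ωB97M-V/def2-TZVP//B3LYP-D3(BJ)/def2-SVP in the gas phase.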